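How high is the barrier to this one step? The step as drawn is `CC(=O)[N:3]1[CH2:1][CH:6]=[C:9]1c1c(F)c(F)c(F)c(F)c1F>>CC(=O)/[N:3]=[C:9](\c1c(F)c(F)c(F)c(F)c1F)[CH:6]=[CH2:1]`. As drawn, from left to right, this step is a ring opening of N-acyl-2-azetines to N-acyl-1-azadienes.

The reactant holds a four-membered ring of one nitrogen and three carbons. An acetyl group stands on the ring nitrogen, N3. A pentafluorophenyl group stands on C9, the ring carbon that is bonded to N3 and double-bonded to C6. C1 is the methylene carbon, bonded to N3 and C6.

Reading across the arrow, N3-C1 breaks. N3-C9 rises to a double bond, C6-C1 rises to a double bond, and C9-C6 drops to a single bond.

A careful reader wants the geometry settled ahead of any energy. How far has the breaking bond stretched at the transition state? Do the other three bonds change with it? Which end of the breaking bond takes on electrons?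

The bond orders are of Wiberg's kind, in the IAO basis and the charges are IAO charges, at B3LYP-D3(BJ)/def2-SVP.

In the calculation, the bond runs from an N3-C1 distance of 1.49 Å at the reactant end of the path to an N3-C1 distance of 2.07 Å at the transition state. That bond shows a bond order of 0.54 for N3-C1, and N3-C1 has covered 48% of the way to its product bond order. What of the other three bonds? They stand at a bond order of 1.32 for N3-C9, a bond order of 1.34 for C6-C1 and a bond order of 1.48 for C9-C6.

Now the electrons. The nitrogen end holds -0.18 e on N3 at the reactant end of the path and then -0.28 e on N3 at the transition state. The carbon end holds -0.13 e on C1 at the reactant end of the path and then -0.11 e on C1 at the transition state.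

Where on the path does this structure lie? The transition state is central. Does the path break into parts? The path runs in one stage.

Only now can the opening question be answered. The setting, unless another is named: electronic energy, ωB97M-V/def2-TZVP//B3LYP-D3(BJ)/def2-SVP, the gas phase, with a barrier measured from the reactant at its lowest located minimum. The calculation gives a 37.1 kcal/mol barrier above the reactant at its lowest located minimum, in electronic energy at ωB97M-V/def2-TZVP//B3LYP-D3(BJ)/def2-SVP in the gas phase.

And where does the step end? It ends with a -9.2 kcal/mol reaction energy between the reactant and the product, each at its lowest located minimum, in electronic energy at ωB97M-V/def2-TZVP//B3LYP-D3(BJ)/def2-SVP in the gas phase.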